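A: Begin with what the forecaster could see. It had the reactant `C[CH:5]1N[CH:8]=[N:4][NH:7][NH:3]1`, the product `[H]/N=C(/C)NC/N=N/[H]`, the bonds that change, the method and the medium. It had no energy, no length and no bond order from the calculation.

B: And what do the drawings alone say?

A: The reactant is a six-membered ring. C5 carries a methyl group and H5, and it is bonded to N3 and to the ring amine nitrogen. N3 is bonded to N7, N7 to N4, and N4 is doubly bonded to C8. In the product the ring is open. C5-H5 breaks, C8-H5 forms, and N7-N3 breaks. C5-N3 rises to a double bond, N4-N7 rises to a double bond, and C8-N4 drops to a single bond.

B: How did the forecaster get from there to a barrier?

A: The forecaster pictured the electrons flowing around the six reacting atoms in a single event. It reasoned that moving a hydrogen from carbon to carbon should be costly. It thought that the weakness of the nitrogen-nitrogen bond and a strong pull toward the product would reduce that cost. The methyl group and the amine nitrogen on C5 were expected to help somewhat as well.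

B: And the geometry at the saddle point?

A: The forecaster expected the hydrogen to sit roughly midway between the two carbons, with its old bond stretched accordingly. The nitrogen-nitrogen bond should be elongated yet still partly intact, in the forecaster's view. The forecaster concluded that the transition state would be central.

B: Then to the calculation. Where is the hydrogen?

A: Start with the bond it leaves. The optimised structures have C5-H5 at 1.11 Å at the reactant end of the path and C5-H5 at 1.26 Å at the transition state. On that length, the forecast of 1.32 Å for C5-H5 was 0.06 Å too long, which counts as a hit.

B: What about the bond it is making?

A: At the saddle point C8-H5 at the transition state, 1.62 Å, is longer than C5-H5, 1.26 Å. That puts the hydrogen nearer to C5 than the roughly midway position the forecaster expected. In the open chain the calculation finds C8-H5 at 1.10 Å at the product end of the path.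

B: Now the bond between the two nitrogens.

A: It starts with N7-N3 at 1.41 Å at the reactant end of the path, and the saddle point shows N7-N3 at 2.41 Å at the transition state. The forecast of 1.95 Å for N7-N3 was 0.46 Å too short.

B: Lengths are one measure. How far have the bonds come in bond order?

A: A word on definitions: charges are IAO charges and bond orders are Wiberg bond orders in the IAO basis, at B3LYP-D3(BJ)/def2-SVP. For the two breaking bonds, the bond order of N7-N3 at the transition state, 0.32, is smaller than that of C5-H5, 0.57. The forming bond has a bond order of 0.27 for C8-H5 at the transition state.

B: Expressed as progress?

A: N7-N3 stands at 69% of its change in bond order, C5-H5 stands at 38% of its change in bond order, and C8-H5 stands at 29% of its change in bond order. Computed for the whole set is a synchronicity of 0.74 at the transition state.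

B: Is that ordering the same over the whole path?

A: The path has a single stage. Within it, along the path C5-H5 lags behind N7-N3, and along the path C5-H5 and C8-H5 change together.

B: Do the two nitrogens change in charge as they part?

A: N3 goes from a charge of -0.34 e on N3 at the reactant end of the path to a charge of -0.43 e on N3 at the transition state. N7 goes from a charge of -0.19 e on N7 at the reactant end of the path to a charge of -0.34 e on N7 at the transition state.

B: Where on the path does the saddle point then stand?

A: Over the set, the three forming and breaking bonds have made 45% of their change in bond order on average. As to its position, the blind forecast that the transition state would be central holds: the saddle point is central.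

B: That leaves the energies. What is the convention?

A: It is this: unless something else is named, an energy here is an electronic energy at M06-2X/def2-TZVP on geometries from B3LYP-D3(BJ)/def2-SVP in the gas phase, and a barrier is counted from the minimum at the reactant end of the path. From ring to open chain the calculation gives a -5.8 kcal/mol reaction energy in electronic energy between the minima at the two ends of the path at M06-2X/def2-TZVP//B3LYP-D3(BJ)/def2-SVP in the gas phase.

B: And the height of the climb?

A: The ring opening has a barrier in electronic energy above the minimum at the reactant end of the path at M06-2X/def2-TZVP//B3LYP-D3(BJ)/def2-SVP in the gas phase that comes to 79.7 kcal/mol. Against that figure, the blind forecast of 33.0 kcal/mol for the barrier in electronic energy above the minimum at the reactant end of the path at M06-2X/def2-TZVP//B3LYP-D3(BJ)/def2-SVP in the gas phase was 46.7 kcal/mol too low.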